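`c1ccc([N-:9][N+:1]#[CH:3])cc1.COCC[C:6]#[CH:7]>>COCC[c:6]1[n:9](-c2ccccc2)[n:1][cH:3][cH:7]1`

`c1ccc([N-:9][N+:1]#[CH:3])cc1.FC(F)(F)C[C:6]#[CH:7]>>FC(F)(F)C[c:6]1[n:9](-c2ccccc2)[n:1][cH:3][cH:7]1`

Read from left to right, both reactions drawn here are of one class: each is a 1,3-dipolar cycloaddition of a nitrile imine to an alkyne.

One thing differs between the two drawings: the methoxymethyl member has a methoxymethyl group where the trifluoromethyl member has a trifluoromethyl group. The nitrile imine is the same molecule in both: a phenyl ring on N9, N9 bonded to N1, and N1 triply bonded to C3, which carries one hydrogen. N9 has the formal minus charge, N1 the formal plus. Each alkyne is terminal: C7 carries the hydrogen, C6 carries the side chain, and C7-C6 is the triple bond.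

Two bonds form, alike in both members: C3-C7 and N9-C6. Nothing breaks as drawn, and no atom leaves. C3-N1 and C7-C6 are triple bonds in the reactants and ring bonds in the product.

Where the changed group sits: on neither C6 nor C7. A methylene carbon is attached to C6, and the changed group is attached to that methylene, so the group stands two bonds away from C6.

Each product is a pyrazole, a five-membered ring running N9, N1, C3, C7, C6. The phenyl ring stays on N9, the side chain stays on C6 right beside it, and C3 and C7 each carry a hydrogen. The side chain is methoxyethyl in the methoxymethyl member and trifluoroethyl in the trifluoromethyl member.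

Both members' barriers are counted from the separated molecules; one set of geometries, from B3LYP-D3(BJ)/def2-SVP, serves both levels; the numbers compared are electronic energies in the gas phase; gaps of 1.0 kcal/mol or less are left uncalled.

The barriers at B3LYP-D3(BJ)/def2-SVP are 4.3 kcal/mol for the methoxymethyl member and 3.0 kcal/mol for the trifluoromethyl member: the two lie 1.3 kcal/mol apart, and the trifluoromethyl member has the lower barrier.

At B3LYP-D3(BJ)/def2-TZVP the barrier is 6.7 kcal/mol for the methoxymethyl member and 5.1 kcal/mol for the trifluoromethyl member: the trifluoromethyl member has the lower one, by 1.6 kcal/mol.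

From B3LYP-D3(BJ)/def2-SVP to B3LYP-D3(BJ)/def2-TZVP the methoxymethyl member's barrier moves by +2.4 kcal/mol and the trifluoromethyl member's by +2.1 kcal/mol; the gap between the two, counted as the trifluoromethyl member's barrier less the methoxymethyl member's, changes from -1.3 kcal/mol to -1.6 kcal/mol, by 0.3 kcal/mol.

Among 35 counted pairs that 56 reactions of the class form, a single barrier moves by a median of 2.4 kcal/mol, the gap of a pair by a median of 0.3 kcal/mol, signs left aside; eight of ten gaps keep within 0.7 kcal/mol; the order that is called at B3LYP-D3(BJ)/def2-SVP, in 20 pairs, stands at B3LYP-D3(BJ)/def2-TZVP in 16, is turned round in none and is too close to call in 4; this pair is among those counted.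

Should a further pair of this class come up, the gap at B3LYP-D3(BJ)/def2-SVP carries over to B3LYP-D3(BJ)/def2-TZVP as it is, within 0.7 kcal/mol in eight cases of ten; the barriers themselves move at least twice as far: 2.4 kcal/mol in the median against 0.3 kcal/mol; these numbers leave aside how near either level comes to the truth.

For this pair the gap's move is 0.3 kcal/mol: within the 0.7 kcal/mol of eight in ten; the order of the two holds, with the trifluoromethyl member the lower at B3LYP-D3(BJ)/def2-SVP as at B3LYP-D3(BJ)/def2-TZVP.

How often such an estimate holds was counted on some computed cases of the class; for further cases it may hold less often.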